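A: Start at the reactant end of the path, with every bond as drawn on the left. The step as drawn is `C[C:5](=[S:7])[O:6][c:3]1ccc(-c2ccc(Br)cc2)cc1>>C[C:5]([S:7][c:3]1ccc(-c2ccc(Br)cc2)cc1)=[O:6]`.

B: What is bonded to what on the left?

A: C5 carries a methyl group, a double bond to S7 and a single bond to O6. O6 is bonded to C3, a carbon of a benzene ring. The carbon para to C3 carries a second benzene ring, and that ring has a bromine at its own para position.

B: And on the right?

A: The same two rings and the same methyl group are there, but C3 is now bonded to S7, and O6 is bonded to C5 alone. So C3-S7 forms and C3-O6 breaks.

B: What of the two bonds at C5?

A: C5 stays bonded to both O6 and S7 on both sides as drawn. O6-C5 rises to a double bond and C5-S7 drops to a single bond. The methyl group and the bromine stay on their atoms.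

B: How would you name the step?

A: As drawn, from left to right, this step is a 1,3 shift of an aryl group from oxygen to sulfur in O-aryl thiono compounds.

B: So C3 changes partner, from O6 to S7, and stays in its ring. On what terms do we follow it?

A: Here the level is B3LYP-D3(BJ)/def2-SVP in the gas phase, energies are told in electronic energy and a barrier is measured from the minimum at the reactant end of the path, save where something else is named. Also, by bond order is meant the Wiberg bond order in the IAO basis.

B: Then take C3 and its two bonds, C3-S7 and C3-O6.

A: In the calculation, at 4% of the stretch of the path in which the bonds change, the electronic energy at B3LYP-D3(BJ)/def2-SVP in the gas phase is 17.1 kcal/mol above the minimum at the reactant end of the path, with C3-S7 at 2.57 Å (bond order 0.07), C3-O6 at 1.47 Å (0.90).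

B: Where does the transition state lie?

A: The transition state lies at 49% of the stretch of the path in which the bonds change.

B: How high is it?

A: In the calculation the climb comes out as a barrier of 41.5 kcal/mol at B3LYP-D3(BJ)/def2-SVP in the gas phase, in electronic energy, above the minimum at the reactant end of the path. Beside it stands a barrier of 43.7 kcal/mol at ωB97M-V/def2-TZVP//B3LYP-D3(BJ)/def2-SVP in the gas phase, in electronic energy, above the minimum at the reactant end of the path.

B: How far have the two bonds come at that saddle point?

A: The two forming and breaking bonds have made 54% of their change in bond order at the transition state, on average: by that measure (under 40% early, over 60% late) it is central; where it lies on the way, in per cent of the stretch, is another measure. The path has a single stage.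

B: And further along the path, what do C3-S7 and C3-O6 look like?

A: Along the computed path, at 99% of the stretch of the path in which the bonds change, the electronic energy at B3LYP-D3(BJ)/def2-SVP in the gas phase is 12.4 kcal/mol above the minimum at the reactant end of the path, with C3-S7 at 1.96 Å (bond order 0.95), C3-O6 at 2.29 Å (0.03). From the point at 99% of that stretch the energy has 23.6 kcal/mol yet to fall to the minimum at the product end of the path. The calculation gives a -11.2 kcal/mol reaction energy at B3LYP-D3(BJ)/def2-SVP in the gas phase, in electronic energy, between the minima at the two ends of the path.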